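Look at the reacting atoms in this drawing and at what each one carries: `C=C/[CH:3]=[N+:5](/C)[CH2-:2].FC(F)(F)[CH:4]=[CH2:9]>>C=C[C@@H:3]1[N:5](C)[CH2:2][CH2:9][C@H:4]1C(F)(F)F`. The step drawn here, read from left to right, is a 1,3-dipolar cycloaddition of an azomethine ylide to an alkene. What sits at the reacting atoms of the molecule with the nitrogen? C3 carries a vinyl group and one hydrogen, and C2 is a methylene end with the formal negative charge. Between them stands N5, which has the formal positive charge and a methyl group. C3 and N5 are joined by a double bond. And the partner? It is an alkene: C4 carries a trifluoromethyl group and one hydrogen, and C9 is a methylene end, joined to C4 by the double bond. Now turn to the right-hand side. You find one molecule, a pyrrolidine with no formal charges, and its ring runs N5, C3, C4, C9, C2. Which bonds are new? You have two of them, C3-C4 and C2-C9. Which bonds are gone? None is drawn as broken: C3-N5 drops to a single bond, and C4-C9 drops to a single bond. C3 and C4 are drawn as stereocentres in the product. All energies are electronic energies in the gas phase; only the level of the energy changes: the geometries are those of B3LYP-D3(BJ)/def2-SVP; each reaction energy is taken between the separate, relaxed molecules of the two sides. From M06-2X/def2-TZVP to ωB97M-V/def2-TZVP this step's reaction energy goes from -67.7 kcal/mol to -72.5 kcal/mol; that is a shift of -4.8 kcal/mol. Among the 449 steps counted for this class, the shift has a median of -4.5 kcal/mol, eight of ten from -5.3 kcal/mol to -3.6 kcal/mol; this step is among those counted and lies inside that span. For a further step of this class, its reaction energy at M06-2X/def2-TZVP less 4.5 kcal/mol stands for the one at ωB97M-V/def2-TZVP, allowing 0.9 kcal/mol, that span's farthest reach from its median; such a margin covers the move from one level to the other and says nothing of the error left at the second. For this step the rule yields -67.7 kcal/mol less 4.5 kcal/mol, that is -72.2 kcal/mol; at ωB97M-V/def2-TZVP the calculation gives -72.5 kcal/mol, a gap of 0.3 kcal/mol, inside the margin.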